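`C[Si](C)(C)C[C:1]1=[CH:6][CH2:3][N:7]=[N:4][C@H:9]1C>>C[Si](C)(C)C/[C:1](=[CH:9]/C)[CH:6]=[CH2:3].[N:4]#[N:7]`

`C[C@@H:9]1[N:4]=[N:7][CH2:3][CH:6]=[C:1]1Oc1ccccc1>>C/[CH:9]=[C:1](/Oc1ccccc1)[CH:6]=[CH2:3].[N:4]#[N:7]`

One class holds both reactions shown: taken from left to right as drawn, either one is a retro-Diels-Alder loss of dinitrogen from a 3,6-dihydropyridazine to a diene.

Same in the (trimethylsilyl)methyl member and the phenoxy member: the left-hand side is one six-membered ring, running C1, C6, C3, N7, N4, C9 and back to C1, with a C1-C6 double bond, an N7-N4 double bond and a methyl group on C9. The right-hand side is two molecules: dinitrogen, made of N4 and N7, and an open-chain diene with the carbons C3, C6, C1, C9 in a row. Two bonds are gone: C9-N4 breaks and C3-N7 breaks, and the ring with them. C9-C1 rises to a double bond. C6-C3 rises to a double bond. C1-C6 drops to a single bond. N7-N4, double on the left, is a triple bond on the right.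

The one thing changed is the group on C1. In the (trimethylsilyl)methyl member a methylene carbon is bonded to C1, and that carbon carries the silicon with its three methyl groups. In the phenoxy member an oxygen is bonded to C1, and that oxygen carries a phenyl ring. On both sides the group stands directly on C1, an atom whose bonds change. On the left C1 is next to C9, the carbon that holds N4; on the right C1 is an inner carbon of the diene, between C6 and C9.

Right-hand side less left-hand side, taken between the separate, relaxed molecules of the two sides: that is either member's reaction energy; in the solvent model no structure is relaxed again: reactants and products stand as optimised in the gas phase; two reaction energies within 1.0 kcal/mol of each other are too close to call; otherwise the more negative one is named as the lower; neither the kind of energy nor the level changes: each number is an electronic reaction energy at B3LYP-D3(BJ)/def2-SVP.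

The (trimethylsilyl)methyl member has a reaction energy of -29.3 kcal/mol in the gas phase, the phenoxy member one of -31.6 kcal/mol: a difference of 2.3 kcal/mol, and the phenoxy member lies lower.

In a conductor-like polarizable continuum model of toluene the (trimethylsilyl)methyl member shows a reaction energy of -27.4 kcal/mol, the phenoxy member one of -30.1 kcal/mol; the two differ by 2.7 kcal/mol, with the phenoxy member the lower.

The difference, the phenoxy member's reaction energy less the (trimethylsilyl)methyl member's, is itself a reaction energy: that of a formal exchange, the phenoxy member's reaction run forwards and the (trimethylsilyl)methyl member's run backwards.

On going from the gas phase to the conductor-like model of toluene the reaction energy of the (trimethylsilyl)methyl member shifts by +1.9 kcal/mol, the one of the phenoxy member by +1.5 kcal/mol; the difference was -2.3 kcal/mol and becomes -2.7 kcal/mol: a change of 0.4 kcal/mol.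

For 315 pairs from 253 reactions of the class, one reaction energy shifts by 1.7 kcal/mol and a pair's difference by 0.2 kcal/mol (median sizes); in eight pairs out of ten the difference changes by 0.4 kcal/mol at most; a lower member is named in the gas phase in 240 pairs; in the conductor-like model of toluene that member stays lower in 233, gives way in none, and the call is too close in 7; this pair was itself counted.

For one more pair from the class, take the difference as it stands in the gas phase and use that value in the conductor-like model of toluene: eight pairs out of ten stay within 0.4 kcal/mol; the ranking is kept in 233 of 240 ranked pairs; the 0.2 kcal/mol of a difference compares with 1.7 kcal/mol for a reaction energy on its own: at least double; what is measured is the change of medium, not the error of the continuum model.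

The rule, applied to this pair, misses by 0.4 kcal/mol, within the 0.4 kcal/mol allowed; the ranking is the same both times: the phenoxy member lies lower in the gas phase and in the conductor-like model of toluene.

How often such an estimate holds was counted on some computed cases of the class; for further cases it may hold less often.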